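`[Pd+:1]<-1<-2(<-[CH2:3]=[CH:6]2C#N)(<-[P:4](c2ccccc2[P:2]1(C)C)(C)C)[c:5]1cccc(c1)Oc1ccc(-c2c(=O)c(c([nH]c2C)C)Br)cc1`

A: On both sides of this step stand the pyridone ring with its bromine and methyl groups, the benzene ring linking it to the ether oxygen, and the nitrile on C6. Here is the whole change: `[Pd+:1]<-1<-2(<-[CH2:3]=[CH:6]2C#N)(<-[P:4](c2ccccc2[P:2]1(C)C)(C)C)[c:5]1cccc(c1)Oc1ccc(-c2c(=O)c(c([nH]c2C)C)Br)cc1>>[Pd+:1]<-12<-3(<-[c:5]4([cH]1c(Oc1ccc(-c5c(C)[nH]c(C)c(Br)c5=O)cc1)ccc4)[CH2:3][C@H:6]2C#N)<-[P:2](c1c([P:4]3(C)C)cccc1)(C)C`

B: The step is the shift of an aryl carbon from cationic palladium to a bound alkene.

A: The ring that shifts is the one carrying the ether oxygen, and it sits on Pd1 through C5.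

B: The neural network potential OrbMol v2 supplied both energies and geometries.

A: How do I read the drawing?

B: An arrow marks a ligand atom that lends electrons to the metal, and neighbouring carbons with arrows are held side-on as one unit.

A: What sits on the metal?

B: In the starting complex Pd1 carries bis(dimethylphosphino)benzene. Beside it sit C5 of the aryl ring and the alkene C3-C6, with its nitrile on C6.

A: Which atoms move?

B: In the drawing C5-C3 forms while Pd1-C3 breaks and Pd1-C5 loosens; C3-C6 drops from a double to a single bond, and Pd1-C6 becomes a σ bond.

A: Does the complex carry a charge?

B: The whole is a cation with one charge, taken without a counterion.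

A: Which atoms stand opposite each other at the metal?

B: At the start C5 stands across Pd1 from P2, at the end C6 from P4; rearranged forms were not examined.

A: How does the alkene lie at the outset?

B: The alkene starts in the plane of the other ligands, so no turn from an upright form is in the barrier.

A: What holds the shifted ring afterwards?

B: At the end the ring that moved is held side-on by Pd1, through C5 and a neighbouring carbon, drawn as two arrows.

A: Take me along the path.

B: At the transition state C5-C3 comes to 2.06 Å; it is 2.69 Å in the first minimum and 1.52 Å in the second minimum. In the first minimum Pd1-C5 is 2.07 Å, at the saddle point 2.13 Å. At the saddle point Pd1-C3 is 2.30 Å; it is 2.35 Å in the first minimum and 2.73 Å in the second minimum. C6-C3 is 1.36 Å in the first minimum, 1.43 Å in the transition structure and 1.54 Å in the second minimum.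

A: And the other contacts to the metal?

B: At the saddle point Pd1-C6 is 2.13 Å, in the second minimum 2.09 Å. Pd1-P2 is 2.36 Å in the first minimum, 2.29 Å at the saddle point and 2.24 Å in the second minimum. Pd1-P4 runs from 2.25 Å in the first minimum to 2.29 Å at the saddle point and to 2.34 Å in the second minimum.

A: Now the energies.

B: OrbMol v2 imitates ωB97M-V/def2-TZVPD; a small network taught at this level on like steps corrected its electronic energies.

A: Where does the scale begin?

B: The scale is gas-phase electronic energy, from the first minimum, save where noted. The step takes a climb of 7.9 kcal/mol in electronic energy to the saddle point, and it has an activation barrier of 8.3 kcal/mol in free energy (298 K, one atmosphere, low modes after Grimme). The barrier comes from a single initial conformer.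

A: And the outcome?

B: The second minimum sits 22.3 kcal/mol below the first in electronic energy. In free energy at 298 K the end lies at -21.5 kcal/mol against the start. The thermal terms come from the uncorrected potential. That leaves 30.2 kcal/mol in electronic energy for the reverse step.

A: Where does this stand in the whole sequence?

B: This is one step of the cycle, from a complex treated as formed.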